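`COC(=O)O[C:6]1=[C:1](Cl)[C:10](=[O:8])[C:4](=[O:9])[O:7]1>>COC(=O)O[C:6]([C:1](Cl)=[C:10]=[O:8])=[O:7].[C-:4]#[O+:9]`

`CC(=O)c1ccc([C:6]2=[C:1](Cl)[C:10](=[O:8])[C:4](=[O:9])[O:7]2)cc1>>CC(=O)c1ccc([C:6]([C:1](Cl)=[C:10]=[O:8])=[O:7])cc1.[C-:4]#[O+:9]`

Taken from left to right as drawn, the one reaction is a loss of carbon monoxide from a furan-2,3-dione to an alpha-oxoketene and so is the other.

Both members start from the same five-membered ring of C6, C1, C10, C4 and O7, with O7 as its one ring oxygen, a chlorine on C1, and the exocyclic oxygens O8 on C10 and O9 on C4. A double bond joins C1 and C6 in this ring. Each left-hand side is one molecule and each right-hand side is two: an open-chain alpha-oxoketene holding C6, C1, C10, O7 and O8, and carbon monoxide made up of C4 and O9. The bond changes are the same in the two reactions. O7-C4 and C4-C10 break; this opens the ring and leaves C4 bonded to O9 alone. The right-hand side joins no pair of atoms that is unconnected on the left-hand side. O7-C6 rises to a double bond, and so does C10-C1, which completes the ketene unit of C1, C10 and O8. C1-C6 drops to a single bond. C4-O9 is double on the left-hand side and triple on the right-hand side. The one group that is changed stands on C6. The methoxycarbonyloxy member has a methoxycarbonyloxy group there, joined through an oxygen atom; the 4-acetylphenyl member has a 4-acetylphenyl group, joined through a ring carbon, with the acetyl group at the para position of that ring. On both sides of each reaction the group sits directly on C6, an atom whose bonds change: on the left-hand side C6 is a ring carbon, on the right-hand side a carbonyl carbon.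

In the solvent model no structure is relaxed again: reactants and products stand as optimised in the gas phase; either member's reaction energy is a difference between the separate, relaxed molecules of the two sides: right-hand side less left-hand side; which member has the lower, that is the more negative, reaction energy is said only for differences above 1.0 kcal/mol; the four reaction energies are electronic energies, computed at B3LYP-D3(BJ)/def2-SVP.

The methoxycarbonyloxy member's reaction energy in the gas phase amounts to 13.3 kcal/mol, the 4-acetylphenyl member's to 28.8 kcal/mol; the two differ by 15.5 kcal/mol, with the methoxycarbonyloxy member the lower.

In a conductor-like polarizable continuum model of acetonitrile the methoxycarbonyloxy member shows a reaction energy of 14.0 kcal/mol, the 4-acetylphenyl member one of 30.7 kcal/mol: the methoxycarbonyloxy member is lower in reaction energy by 16.7 kcal/mol.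

The difference, the 4-acetylphenyl member's reaction energy less the methoxycarbonyloxy member's, is what a formal exchange would cost or give: the 4-acetylphenyl member's reaction forwards together with the methoxycarbonyloxy member's backwards.

On going from the gas phase to the conductor-like model of acetonitrile the reaction energy of the methoxycarbonyloxy member shifts by +0.7 kcal/mol, the one of the 4-acetylphenyl member by +1.9 kcal/mol; that takes the difference from +15.5 kcal/mol to +16.7 kcal/mol: a change of 1.2 kcal/mol.

The count for this class covers 341 pairs built from 235 reactions: a reaction energy shifts by 1.7 kcal/mol in the median, a difference by 0.4 kcal/mol (sizes only); eight in ten differences change by 1.0 kcal/mol at most; a lower member is named in the gas phase in 196 pairs; in the conductor-like model of acetonitrile that member stays lower in 185, gives way in 1, and the call is too close in 10; this pair is part of that count.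

In the case of one more pair from this class, no correction is applied: the difference in the gas phase is taken over in the conductor-like model of acetonitrile, and eight times out of ten that misses by 1.0 kcal/mol or less; the ranking is kept in 185 of 196 ranked pairs; single reaction energies are shifted at least twice as much, 1.7 kcal/mol against 0.4 kcal/mol in the median; the 1.0 kcal/mol reflects how the differences scatter, not how accurate the continuum model is.

In this pair the difference changes by 1.2 kcal/mol, outside the rule's 1.0 kcal/mol; and the methoxycarbonyloxy member keeps the lower reaction energy from the gas phase to the conductor-like model of acetonitrile.

How often such an estimate holds was counted on some computed cases of the class; for further cases it may hold less often.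

B3LYP-D3(BJ)/def2-SVP puts the gas-phase reaction energies too high: on the same geometries ωB97M-V/def2-TZVP gives +7.3 kcal/mol for the methoxycarbonyloxy member and +20.1 kcal/mol for the 4-acetylphenyl member.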